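`N#Cc1cccc(-[n:1]2[n:7][n:5][c:3](C(F)(F)F)[n:2]2)c1`

Two bonds have to break, C3-N5 and N1-N7, and none has to form, in the labelled reaction `N#Cc1cccc(-[n:1]2[n:7][n:5][c:3](C(F)(F)F)[n:2]2)c1>>N#Cc1cccc([N-:1][N+:2]#[C:3]C(F)(F)F)c1.[N:7]#[N:5]`. As drawn, from left to right, this step is a loss of dinitrogen from a 2-substituted tetrazole to a nitrile imine. The reactant `N#Cc1cccc(-[n:1]2[n:7][n:5][c:3](C(F)(F)F)[n:2]2)c1` is built on a five-membered ring of four nitrogens and one carbon, closed in the sequence N1, N7, N5, C3, N2. N1 is the ring atom that carries the aryl group, a benzene ring with a cyano group meta to N1. C3 bears a trifluoromethyl group. No atom of the reactant carries a formal charge. Both bonds that break are ring bonds, and they flank the pair N7 and N5, which are bonded to each other in the ring. That pair becomes the product `[N:7]#[N:5]`, in which N7-N5 is drawn as a triple bond. The remaining product `N#Cc1cccc([N-:1][N+:2]#[C:3]C(F)(F)F)c1` holds an open chain of three atoms, N1, N2 and C3, with the aryl group at the N1 end and the trifluoromethyl group at the C3 end. N1 now has two neighbours, the aryl carbon and N2, and it carries a formal negative charge. N2 carries a formal positive charge. C3-N2, a ring bond of the reactant, is drawn as a triple bond in this product. Every barrier is taken from the reactant at its lowest located minimum; nothing was optimised in a solvent model: the gas-phase geometries are kept, and the energy in such a model is computed on them as they are; all barriers rest on electronic energies from B3LYP-D3(BJ)/def2-SVP. The barrier of this step is 41.4 kcal/mol in a conductor-like polarizable continuum model of acetonitrile, 42.6 kcal/mol in the SMD (solvation model based on density) continuum model of acetonitrile; the shift with the change of model is +1.2 kcal/mol. Across the 274 steps counted in this class, the barrier shifts by a median of +1.1 kcal/mol, in eight of ten steps by +0.7 kcal/mol to +1.3 kcal/mol; this step, itself counted, lies within that span. For a further step that belongs to this class, its barrier in the conductor-like model of acetonitrile plus 1.1 kcal/mol stands for the one in the SMD model of acetonitrile; the margin that goes with the estimate is 0.4 kcal/mol (so far does the span reach from its median); the margin takes up the spread of the shift: how near a continuum model comes to a real solvent is another matter. This step's barrier by the rule is 41.4 kcal/mol plus 1.1 kcal/mol, which is 42.5 kcal/mol; the barrier computed in the SMD model of acetonitrile is 42.6 kcal/mol, a distance of 0.1 kcal/mol, inside the margin; the barrier in the conductor-like model of acetonitrile, left as it is, lies 1.2 kcal/mol from the value computed in the SMD model of acetonitrile.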